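The reactant end of the path holds an azide and an alkyne as two separate molecules, with every bond as drawn on the left of `N#Cc1ccc([N:9]=[N+:2]=[N-:4])cc1.c1coc([C:6]#[CH:3])c1>>N#Cc1ccc(-[n:9]2[n:2][n:4][cH:3][c:6]2-c2ccco2)cc1`. The step drawn here, read from left to right, is a 1,3-dipolar cycloaddition of an azide to an alkyne. The azide is a chain of three nitrogens: N9 is bonded to a benzene ring, N2 stands in the middle with a formal positive charge, and N4 is the terminal atom with a formal negative charge. The benzene ring carries a cyano group on the carbon opposite N9. In the alkyne, C6 and C3 are joined by a triple bond; C3 bears the hydrogen, and C6 bears a furan ring through the carbon next to the ring oxygen. Two bonds form, N9-C6 and N4-C3, and they close a five-membered ring made of N9, N2, N4, C3 and C6. The benzene ring ends up on N9 and the furan ring on C6, two neighbouring atoms of the new ring, while C3 keeps its hydrogen. The structures alone leave open how high the barrier stands, where the transition state lies and in what order the two new bonds change.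

Unless something else is named, barriers are counted from the complex of the two partners and given in electronic energy, in the gas phase, at B3LYP-D3(BJ)/def2-SVP. By bond order is meant the Wiberg bond order in the IAO basis. The distances to watch are those between N9 and C6 and between N4 and C3, the two pairs of atoms that the drawing joins. 3% of the way along the stretch of the path in which the bonds change, the electronic energy at B3LYP-D3(BJ)/def2-SVP in the gas phase lies 15.1 kcal/mol above the complex of the two partners; N9-C6 measures 2.54 Å (bond order 0.06), N4-C3 measures 2.40 Å (0.09).

How high is the climb from the complex to the transition state? The calculation gives a barrier of 21.0 kcal/mol at B3LYP-D3(BJ)/def2-SVP in the gas phase, in electronic energy, above the complex of the two partners. Beside it stands a barrier of 25.7 kcal/mol at ωB97M-V/def2-TZVP//B3LYP-D3(BJ)/def2-SVP in the gas phase, in electronic energy, above the complex of the two partners.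

Where does the transition state lie? The transition state comes at 26% of the stretch of the path in which the bonds change. And how far have the forming bonds changed at that point? At the transition state the two forming bonds stand, on average, at 22% of their change in bond order; under 40% counts as early and over 60% as late, so it is early; the per cent of the stretch measures something else, the place on the way.

Do N4-C3 and N9-C6 change together, or one after the other? Along the path N4-C3 changes before N9-C6. N4-C3 reaches half of its change at 42% of the stretch of the path in which the bonds change; N9-C6 reaches half of its change at 64% of that stretch. The path has a single stage.

The bonds to read next are again N9-C6 and N4-C3, now as bonds of the five-membered ring. 98% of the way along the stretch of the path in which the bonds change, the electronic energy at B3LYP-D3(BJ)/def2-SVP in the gas phase lies 43.1 kcal/mol below the complex of the two partners; N9-C6 measures 1.49 Å (bond order 1.11), N4-C3 measures 1.37 Å (1.30). From the point at 98% of that stretch the energy has 16.8 kcal/mol yet to fall to the minimum at the product end of the path. The step as a whole has a reaction energy of -59.9 kcal/mol at B3LYP-D3(BJ)/def2-SVP in the gas phase, in electronic energy, between the minima at the two ends of the path.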